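`CO[C:8](=[O:7])[N-:5][N+:2]#[C:6]c1ccc(C#N)cc1`

Which of C6-O7, N5-C8, C6-N2 and C8-O7 have to be made or broken in `CO[C:8](=[O:7])[N-:5][N+:2]#[C:6]c1ccc(C#N)cc1>>CO[c:8]1[o:7][c:6](-c2ccc(C#N)cc2)[n:2][n:5]1`?

The step drawn here, read from left to right, is a ring closure of an N-acyl nitrile imine to a 1,3,4-oxadiazole. The ring closes through the carbonyl oxygen of the alkoxycarbonyl group on nitrogen, not through that group's alkoxy oxygen.

Let us start on the left-hand side. The reactant is an open chain that carries two formal charges of opposite sign and is neutral overall. At one end of the chain stands C6, which bears a benzene ring with a cyano group para to the point of attachment. C6 is joined to N2 by a triple bond. N2 carries the positive charge and is bonded to N5, which carries the negative charge. N5 is bonded in turn to C8, the carbon of the ester group. C8 holds O7 by a double bond and a methoxy group by a single bond.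

The right-hand side is one neutral molecule built around a ring of five members: two carbons, two adjacent nitrogens and one oxygen. In this ring, O7 is bonded to both C6 and C8, and the drawing shows neither of the formal charges of the reactant. C6 bears the cyanophenyl group, and C8 bears the methoxy group.

Now for your question. C6-O7 is the one new bond, and it closes the ring. No bond breaks outright. The other three bonds you named change their drawn order. C8-O7 drops to a single bond, and N5-C8 rises to a double bond. C6-N2 goes from a triple bond to a double bond.

The comparison is of electronic energies in the gas phase; the two levels differ in how the energy is computed, not in the structures: the geometries are those of B3LYP-D3(BJ)/def2-SVP; reaction energies are differences between the reactant and the product, each at its lowest located minimum. For this step the calculation gives a reaction energy of -28.8 kcal/mol at M06-2X/def2-TZVP and of -32.2 kcal/mol at ωB97M-V/def2-TZVP: the reaction energy shifts by -3.4 kcal/mol. In this class, with 134 steps counted, the shift has a median of -3.3 kcal/mol, eight of ten from -3.6 kcal/mol to -3.1 kcal/mol; among those counted, this step lies inside that span. Given a further step of the class, take 3.3 kcal/mol off its reaction energy at M06-2X/def2-TZVP to estimate the one at ωB97M-V/def2-TZVP, give or take 0.3 kcal/mol, as far as that span reaches from the median; that margin is on the change of level alone. Worked on this step, -28.8 kcal/mol less 3.3 kcal/mol makes -32.1 kcal/mol; at ωB97M-V/def2-TZVP the calculation gives -32.2 kcal/mol; the two values lie 0.1 kcal/mol apart, inside the margin.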